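Picture someone with only a drawing in front of them: the two molecules, the bonds that change, the level, the medium and the question asked. That is what the forecaster could see. And what could it not see? Any length, any charge, any energy from the calculation. So start where it started, with the reaction itself: `C1CC1[N+:6](=[CH2:7])[O-:3].Fc1cc(F)cc([C:4]#[CH:8])c1>>Fc1cc(F)cc([C:4]2=[CH:8][O:3][N:6](C3CC3)[CH2:7]2)c1`.

As drawn, from left to right, this step is a 1,3-dipolar cycloaddition of a nitrone to an alkyne.

Partner A is `[CH2:7]=[N+:6]([O-:3])C1CC1`, which bears O3, N6 and C7, and partner B is `[CH:8]#[C:4]c1cc(F)cc(F)c1`, which bears C4 and C8.

Read the drawing with me. In partner A, N6 carries the cyclopropyl group, a double bond to C7 and a single bond to O3, with a formal plus on nitrogen and a formal minus on oxygen. In partner B, C4 carries the difluorophenyl ring and C8 carries the hydrogen, with a triple bond between them. Two bonds form, C7-C4 and O3-C8. C7-N6 drops to a single bond, and C4-C8 ends as a double bond. The product holds a five-membered ring of C4, C8, O3, N6 and C7, with the aryl ring on C4, next to C7.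

Now follow the forecaster. The forecaster reasoned that C7-C4 should be the more advanced of the two forming bonds. The forecaster reasoned that O3 would be the nucleophilic end and, probably mistakenly, that C8 would be the less electrophilic partner for it (in such an aryl alkyne the terminal carbon is usually the more electrophilic one). It concluded that O3-C8 should lag. The forecaster judged this orientation of the two molecules unfavourable. The forecaster argued that the orientation would push the barrier up, and that the distortion needed at the alkyne would do the same. The forecaster judged that the transition state would be central.

Now you can turn to the calculation. What marks the saddle point? It has a single imaginary frequency of 424i cm-1. The path runs in one stage. How long are the forming bonds there? The optimised structure has C7-C4 at 2.23 Å at the transition state. The forecast of 2.20 Å for C7-C4 is 0.03 Å shorter than the calculated value and counts as a hit. The same structure has O3-C8 at 1.99 Å. The forecast of 2.40 Å for O3-C8 is 0.41 Å longer than the calculated value. For scale, set beside these C7-C4 at 1.51 Å at the product end of the path and O3-C8 at 1.35 Å. And which of the two stretches in the mode that crosses the saddle? Of the stretching of the two forming bonds in the imaginary mode, C7-C4 makes up 61%.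

How high is the climb to this structure? Unless something else is named, barriers are counted from the separated molecules and given in electronic energy, in the gas phase, at ωB97M-V/def2-TZVP//B3LYP-D3(BJ)/def2-SVP. On the geometries optimised at B3LYP-D3(BJ)/def2-SVP, the saddle point's and those of the minima on both sides, the barrier in electronic energy above the separated molecules in the gas phase comes to 9.3 kcal/mol at B3LYP-D3(BJ)/def2-SVP, 8.7 kcal/mol at B3LYP-D3(BJ)/6-31G(d), 10.9 kcal/mol at PBE0-D3(BJ)/def2-TZVP, 15.3 kcal/mol at ωB97X-D/def2-TZVP and 13.4 kcal/mol at ωB97M-V/def2-TZVP. The blind forecast of 16.0 kcal/mol for the barrier in electronic energy above the separated molecules at ωB97M-V/def2-TZVP//B3LYP-D3(BJ)/def2-SVP in the gas phase lies 2.6 kcal/mol over the calculated value.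

What is the price of reaching the saddle-point geometry? The electronic distortion energy of partner A at B3LYP-D3(BJ)/def2-SVP in the gas phase, 12.4 kcal/mol, is larger than that of partner B, 11.3 kcal/mol. Against that stands an electronic interaction energy of -14.5 kcal/mol between the two distorted partners at the transition state at B3LYP-D3(BJ)/def2-SVP in the gas phase. And beyond the saddle point comes a -51.9 kcal/mol reaction energy at ωB97M-V/def2-TZVP//B3LYP-D3(BJ)/def2-SVP in the gas phase, in electronic energy, between the separate, relaxed molecules of the two sides.

Now the frontier orbitals: where do they lie? The calculation places the HOMO of partner A at -6.1 eV at B3LYP-D3(BJ)/def2-SVP and the LUMO of partner A at -0.7 eV at B3LYP-D3(BJ)/def2-SVP. Facing these are the HOMO of partner B at -7.0 eV at B3LYP-D3(BJ)/def2-SVP and the LUMO of partner B at -1.5 eV at B3LYP-D3(BJ)/def2-SVP. The gap from the HOMO of partner B to the LUMO of partner A at B3LYP-D3(BJ)/def2-SVP, 6.2 eV, is larger than the gap from the HOMO of partner A to the LUMO of partner B at B3LYP-D3(BJ)/def2-SVP, 4.6 eV.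

Does charge pass between the molecules on the way up? Before charges and bond orders come in, you need to know what they are: the charges are IAO charges and the bond orders are of Wiberg's kind, in the IAO basis, at B3LYP-D3(BJ)/def2-SVP. Partner A has given up 0.09 e of charge at the transition state, and partner B has taken up 0.09 e of charge at the transition state. On the atoms of partner A, compare O3 with a charge of -0.52 e at the reactant end of the path with O3 with a charge of -0.41 e at the transition state. For the carbon end, the pair is C7 with a charge of -0.26 e at the reactant end of the path and C7 with a charge of -0.18 e at the transition state.

One question remains: how far have the bonds come at the saddle point? The forming bonds stand at a C7-C4 bond order of 0.32 and an O3-C8 bond order of 0.39. The bonds already present in the partners show a C7-N6 bond order of 1.41, a C4-C8 bond order of 2.41 and an N6-O3 bond order of 1.20. C7-C4 has covered 31% of the way to its product bond order, and O3-C8 has covered 35% of the way to its product bond order. At the transition state, O3-C8 and C7-C4 are about equally far along. The forecast that C7-C4 would lead and O3-C8 would lag does not hold. On average the two forming bonds stand at 33% of their change in bond order at the transition state. The blind forecast that the transition state would be central does not hold: the transition state is early.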